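Question: for the ring-forming addition `[N-:7]=[N+:2]=[O:3].N#CCOC(=O)[CH:5]=[CH2:9]>>N#CCOC(=O)[C@@H:5]1[N:7]=[N:2][O:3][CH2:9]1`, how high is the barrier, how long are the two new bonds at the saddle point, and where along the path does the saddle point lie?

The forecaster could see the drawn structures, the bonds that change, the method and the medium. It could see no energy, no distance and no bond order from the calculation. To fix the names, partner A is `[N-:7]=[N+:2]=[O:3]`, which bears N2, O3 and N7, and partner B is `[CH2:9]=[CH:5]C(=O)OCC#N`, which bears C5 and C9. As drawn, O3-C9 forms and N7-C5 forms, so the product `N#CCOC(=O)[C@H:5]1[CH2:9][O:3][N:2]=[N:7]1` holds a ring of five atoms. C5 is the alkene carbon that carries the ester group, and C9 is the methylene end. The reacting atoms form a ring of five atoms at the transition state, and the path treated is the one with the ester carbonyl group s-cis to the reacting double bond beside it.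

The forecaster reasoned that the three-atom partner is a weak and stable one with frontier orbitals lying low. It thought that this partner would have to distort a good deal before any bonding could set in. The forecaster judged the methylene carbon to be the electrophilic end of the alkene. It took the terminal nitrogen for the more nucleophilic end of its molecule, probably mistakenly, since that end is usually held to be the oxygen, and on that premise it reasoned that joining this nitrogen to the ester-bearing carbon would be the less natural pairing. The barrier was therefore expected to be high.

On the geometry, the forecaster argued that the nitrogen end should interact more strongly with the alkene than the oxygen end. The bond from nitrogen was therefore expected to be the shorter of the two new bonds at the saddle point, and the bond from oxygen was expected to trail it. On the position, the forecaster pictured both new bonds as still long and neither molecule as much bent. It also thought that the reorganisation of the double bonds would already have begun, so it guessed a central transition state.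

Now the geometry from the calculation, beginning at the oxygen end. The optimised saddle point has an O3-C9 distance of 1.96 Å at the transition state. For this bond, the forecast of 2.30 Å for O3-C9 is 0.34 Å longer than the calculated value. At the nitrogen end the same structure shows an N7-C5 distance of 2.06 Å. The forecast of 2.15 Å for N7-C5 is 0.09 Å longer than the calculated value and counts as a hit. The guess that the bond from nitrogen would be the shorter new bond, however, does not hold. In the finished ring these contacts end as an O3-C9 distance of 1.44 Å at the product end of the path and an N7-C5 distance of 1.49 Å.

The next question is how far the bonding has come at that point. One convention is needed: bond orders are Wiberg bond orders in the IAO basis and charges are IAO charges, at B3LYP-D3(BJ)/def2-SVP. For the two new bonds, the bond order of O3-C9 at the transition state, 0.42, and that of N7-C5, 0.41, are about the same. Counted as progress, O3-C9 has made 45% of its change in bond order at the transition state, and N7-C5 has made 43% of its change in bond order. The bonds that are being given up appear as C9-C5 with a bond order of 1.43, O3-N2 with a bond order of 1.37 and N7-N2 with a bond order of 2.12. As to the course of the changes, along the path the bonds change in one stage. Regarding the place of the saddle point on the path, the blind forecast that the transition state would be central holds: the saddle point is central.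

The energies remain. Their convention is this: what follows is electronic energy at ωB97M-V/def2-TZVP on geometries from B3LYP-D3(BJ)/def2-SVP in the gas phase wherever nothing else is named, with each barrier counted from the separated molecules. Ring closure comes with a reaction energy in electronic energy between the separate, relaxed molecules of the two sides at ωB97M-V/def2-TZVP//B3LYP-D3(BJ)/def2-SVP in the gas phase that comes to -6.7 kcal/mol. The climb to the saddle point comes out as a 27.6 kcal/mol barrier in electronic energy above the separated molecules at ωB97M-V/def2-TZVP//B3LYP-D3(BJ)/def2-SVP in the gas phase. Set against that number, the blind forecast of 31.0 kcal/mol for the barrier in electronic energy above the separated molecules at ωB97M-V/def2-TZVP//B3LYP-D3(BJ)/def2-SVP in the gas phase lies 3.4 kcal/mol over the calculated value.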